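Look at this step with me: `c1c(ccc(c1)Cl)-n1c[c:2]([O-:4])c(n1)C(N1N=C(C)CC1=O)=O.[Br:7][CH2:9]C=C>>C(=C)[CH2:9][O:4][c:2]1c(C(=O)N2C(CC(=N2)C)=O)nn(-c2ccc(cc2)Cl)c1.[Br-:7]`. Seeing these structures, the forecaster pictured O4 attacking C9 from behind and expelling bromide. The change drawn is an SN2 attack on an alkyl halide by an aryloxide. You can read the rest of the drawing yourself. O4 carries the negative charge and sits on C2, and Br7 sits on C9. O4-C9 forms and C9-Br7 breaks. The chlorophenyl group and the acyl group stand unchanged on the ring in the product.

How hard should that be? The forecaster reasoned that no charge would be created, only moved from the oxide to the bromide. What speaks against the step? The forecaster judged the oxygen a weak nucleophile because the ring and the neighbouring acyl group would draw charge away from O4. It thought the chlorophenyl group would add a slight further pull. The forecaster thought this anion should react less readily than a simple alkoxide or a plain phenoxide. And what speaks for the step? The forecaster expected C9 to be open to attack, with the vinyl group helping there and bromide leaving well. It weighed these points to reach one figure for the barrier.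

And the transition state? The forecaster reasoned that the weak nucleophile would make it fairly central. C9-Br7 should be clearly stretched beyond its normal length, and O4-C9 should be long against its length in the product.

Now to the calculation. A neural network potential named OrbMol v2 supplied both geometries and energies. Barriers count from the complex of both partners, as gas-phase free energy (Grimme's treatment of low modes, 1 atm and 298 K), unless said otherwise.

How high is the climb? The step has a barrier of 11.0 kcal/mol. The blind guess of 11.0 kcal/mol for the barrier is exactly the calculated value. The path began from one initial conformer.

What do the bonds look like at the top? The charges and the Wiberg bond orders are from GFN2-xTB. The transition state carries an O4-C9 bond order of 0.24 at the saddle, a C9-Br7 bond order of 0.51 and a C2-O4 bond order of 1.35.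

And the lengths? For the bond to bromide you have a C9-Br7 length of 1.98 Å at the reactant end and a C9-Br7 distance of 2.42 Å in the transition structure. The guess of 2.32 Å for C9-Br7 is 0.10 Å shorter than the calculated value.

Now take the bond to oxygen, where you have O4-C9 of length 1.44 Å at the path's end and an O4-C9 distance of 2.11 Å in the transition state. The guess of 2.03 Å for O4-C9 is 0.08 Å shorter than the calculated value. The potential imitates ωB97M-V/def2-TZVPD.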